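What has to be made and broken in `[H]/N=[CH:7]/[N:6]=[C:2](N)N>>N=[C:7]=[N:6][CH:2](N)N`? C2-H7 has to form and C7-H7 has to break. A class means here the same pattern of bonds that form, break or change their order, between the same elements; its members are steps of two public data sets, computed anew.

What are you looking at on the left of the arrow? You have an open chain of two carbons and four nitrogens, with a guanidine unit at one end. C2 carries two amino groups and a double bond to N6. And what stands on the other side of N6? A single bond joins N6 to C7. C7 bears H7 and a double bond to a terminal imino nitrogen, and that nitrogen carries one hydrogen of its own. Look over the chain and you will see that H7 is the one hydrogen on carbon. The five hydrogens on nitrogen stay in place. Does any atom carry a formal charge? None does, on either side of the arrow.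

Where does H7 go? C7 and C2 are both bonded to N6, so H7 passes across that nitrogen, from one carbon to the other. At the saddle point C2, N6, C7 and H7 make up a ring of four atoms. What becomes of the chain between the two carbons? C7-N6 rises to a double bond. C2-N6 drops to a single bond.

And what is new in `N=[C:7]=[N:6][CH:2](N)N`? C2 now bears the former H7, N6 and the two amino groups, all by single bonds. C7 bears no hydrogen and stands between two double bonds, which makes the carbodiimide unit of the product.

Gas phase, electronic energies, barriers from the minimum at the reactant end of the path; the geometries come from B3LYP-D3(BJ)/def2-SVP. The barrier of this step: 69.9 kcal/mol at M06-2X/def2-TZVP; 69.2 kcal/mol at ωB97M-V/def2-TZVP; the move, -0.7 kcal/mol. The 44 steps of its class computed alike show -1.3 kcal/mol in the median for that change, eight of ten between -2.4 kcal/mol and 0.0 kcal/mol: this step lies inside that span. In eight of ten or more of these steps the class's median, added to the barrier at M06-2X/def2-TZVP, gave the barrier at ωB97M-V/def2-TZVP to within 1.3 kcal/mol: on a next step of the class computed alike allow for that much. This step's own sum, 68.6 kcal/mol, misses its barrier at ωB97M-V/def2-TZVP by 0.6 kcal/mol: within the allowance; taken as it is, the barrier at M06-2X/def2-TZVP misses that at ωB97M-V/def2-TZVP by 0.7 kcal/mol; this step is one of the 44 steps counted.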